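The forecaster thought first of two neighbouring formal charges. The reaction as drawn is `C=[C-:6][N@H+:8](C(C)(C)N)[CH:1]=C>>C=[C:6]([CH:1]=C)[NH:8]C(C)(C)N`. On the left, C6 bears a formal negative charge and N8 a formal positive one, and the two atoms are bonded to each other. C6 also has a double bond to a methylene end. N8 carries a hydrogen, a vinyl group attached through C1, and a carbon that bears two methyl groups and an amino group. On the right, both formal charges are gone, and C6 is bonded to both N8 and C1. The vinyl group keeps its double bond, and the right-hand structure therefore has two carbon-carbon double bonds joined through a single bond. N8 keeps its hydrogen and its substituted carbon. C6-C1 forms and N8-C1 breaks in this step.

The forecaster pictured a high-energy ylide collapsing to a neutral conjugated enamine. The forecaster reasoned that the vinyl group would migrate from N8 to C6 through a three-membered arrangement of C6, N8 and C1. It argued that C1 would have to be partly bonded to both ends at once, and that this should cost energy. The forecaster also reasoned that the pi system of the migrating vinyl group could take up electron density from the carbanion, and that this should lower the cost. The forecaster judged the driving force to be very large. The forecaster concluded that the transition state should come early because of that driving force. The new bond should still be long at that point, and the breaking bond should be only moderately stretched from a normal single bond. The barrier should reflect both influences, with the three-centre geometry pushing it up and the vinyl group holding it down.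

The calculation now takes over, and the opening question is what the motion across the top of the path looks like. The path between the two minima runs over a saddle point with a single imaginary frequency of 449i cm-1. C6-C1 makes up 74% of the stretching of the two forming and breaking bonds in the imaginary mode, and N8-C1 makes up 26% of the stretching of the two forming and breaking bonds in the imaginary mode.

The geometry comes next, one bond at a time. The reference for C6-C1 is a C6-C1 distance of 1.48 Å at the product end of the path. Next comes a C6-C1 distance of 1.72 Å at the transition state. The forecast of 2.10 Å for C6-C1 came out 0.38 Å too long. The other bond enters with an N8-C1 distance of 1.45 Å at the reactant end of the path. The optimised saddle structure has an N8-C1 distance of 1.55 Å at the transition state. The forecast of 1.80 Å for N8-C1 came out 0.25 Å too long.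

The electronic structure is the next question. The charges are IAO charges and the bond orders are of Wiberg's kind, in the IAO basis, at B3LYP-D3(BJ)/def2-SVP. The calculation assigns a C6-C1 bond order of 0.61 at the transition state and an N8-C1 bond order of 0.76. C6-C1 stands at 56% of its change in bond order, and N8-C1 stands at 23% of its change in bond order. On average the two forming and breaking bonds stand at 39% of their change in bond order, and the same structure has a synchronicity of 0.58 at the transition state. The blind forecast that the transition state would be early holds: the transition state is early. C6-C1 is further along than N8-C1 at the transition state. As for the sequence, along the path C6-C1 changes before N8-C1, and along the path the bonds change in one stage.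

The charges on the reacting atoms can be read at both places. The computed values set C6 with a charge of -0.37 e at the reactant end of the path beside C6 with a charge of -0.11 e at the transition state. The migrating carbon appears as C1 with a charge of -0.03 e at the reactant end of the path and C1 with a charge of 0.00 e at the transition state. The nitrogen appears as N8 with a charge of -0.06 e at the reactant end of the path and N8 with a charge of -0.13 e at the transition state.

The energies remain. Energies are given in electronic energy at ωB97M-V/def2-TZVP//B3LYP-D3(BJ)/def2-SVP in the gas phase, unless something else is named, and a barrier is counted from the minimum at the reactant end of the path. The step comes with a reaction energy in electronic energy between the minima at the two ends of the path at ωB97M-V/def2-TZVP//B3LYP-D3(BJ)/def2-SVP in the gas phase that comes to -64.1 kcal/mol. For the climb itself, the barrier in electronic energy above the minimum at the reactant end of the path in the gas phase, always with the saddle point and the minima on both sides as optimised at B3LYP-D3(BJ)/def2-SVP, comes to 26.4 kcal/mol at B3LYP-D3(BJ)/def2-SVP, 29.1 kcal/mol at M06-2X/def2-TZVP and 31.2 kcal/mol at ωB97M-V/def2-TZVP. The blind forecast of 22.0 kcal/mol for the barrier in electronic energy above the minimum at the reactant end of the path at ωB97M-V/def2-TZVP//B3LYP-D3(BJ)/def2-SVP in the gas phase came out 9.2 kcal/mol too low.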